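The drawn step brings two molecules together: `N1C[CH2:1][C@@H](C1)N(Cc1cc2c(cccc2)cc1)S(C)(=O)=O.c1cc2C([N:3]([O:6])C(=O)c2cc1)=O>>O=S(N([C@@H]1CNC[CH:1]1)Cc1cc2c(cccc2)cc1)(=O)C.c1cc2C(=O)[N:3](C(=O)c2cc1)[OH:6]`. The reaction is a hydrogen atom transfer to the phthalimide N-oxyl radical. In the substrate, a five-membered ring holds one nitrogen, and a ring carbon carries the sulfonamide nitrogen with its methanesulfonyl and naphthylmethyl groups. C1 is the ring carbon bonded to that carbon, and it bears H1. The phthalimide oxyl has its radical centre at O6, which is bonded to N3. In the drawn products, the former H1 stands on O6 and C1 is a carbon radical. The C1-H1 bond breaks and the H1-O6 bond forms.

The forecaster was shown the drawings, the bonds that change, the method and the questions, and no number. The forecaster reasoned that C1 was beta to the ring nitrogen and would get no direct stabilisation from its lone pair. The forecaster judged that the new centre would be essentially an unactivated secondary alkyl radical. The forecaster argued that the neighbouring sulfonamide-bearing carbon would pull electron density from C1 and would disfavour a polar transition state. The forecaster expected the new oxygen-hydrogen bond to be considerably weaker than the carbon-hydrogen bond lost, and it reasoned that the step would be endothermic. The barrier was expected to lie somewhat above that of an activated alpha-amino position. An uphill step should have a late and product-like transition state with the hydrogen closer to oxygen than to carbon. The forecaster expected the breaking carbon-hydrogen bond to be stretched well beyond its normal length, and the forming oxygen-hydrogen bond should be clearly longer than its final value.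

Energies come next. Gas-phase electronic energy is meant, measured from the complex of the two partners. The source of both geometries and energies is a neural network potential, OrbMol v2. The potential was built to copy ωB97M-V with def2-TZVPD. A small network trained on related steps at the potential's target DFT level corrected each electronic energy. For the step as a whole, the calculation records a reaction energy of 18.3 kcal/mol from one end of the path to the other, where the products stay together as one complex. The transfer of H1 to O6 faces a 25.9 kcal/mol barrier. The blind guess of 20.0 kcal/mol for the barrier lies 5.9 kcal/mol under the calculated value. The barrier is counted from one conformer and arrangement of the partners, and a lower one may exist.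

The geometry of the transfer remains to be examined. Around O6, the reactant has an N3-O6 length of 1.25 Å at the path's start, the transition state shows N3-O6 measuring 1.32 Å in the transition structure, and the product has an N3-O6 length of 1.36 Å at the path's end. On the carbon side, the substrate has C1-H1 measuring 1.09 Å at the path's start, and the saddle point shows C1-H1 of length 1.32 Å at the transition state. The guess of 1.35 Å for C1-H1 is 0.03 Å longer than the calculated value. On the oxygen side, the product has H1-O6 of length 0.98 Å at the path's end, and the saddle point shows an H1-O6 separation of 1.21 Å at the saddle point. The forecast of 1.18 Å for H1-O6 is 0.03 Å shorter than the calculated value. The electronic energies contain no zero-point energy, and a hydrogen moves in this step.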